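Start with what you can read straight off the drawing. Here are the two molecules: `CC(=O)/[CH:1]=[N+:5](/C)[O-:7]` and `N#C/[CH:3]=[CH:9]/C#N`. On C1 of the left-hand molecule sits an acetyl group, and C1 is double-bonded to N5, which carries a positive charge, a methyl group and the negatively charged O7. In the right-hand molecule C3 and C9 share a double bond, and each of them bears one cyano group. What do the two do when they meet? Drawn out for path 1, the reaction is `CC(=O)/[CH:1]=[N+:5](/C)[O-:7].N#C/[CH:3]=[CH:9]/C#N>>CC(=O)[C@H:1]1[N:5](C)[O:7][C@@H:9](C#N)[C@@H:3]1C#N`. C1-C3 forms and O7-C9 forms, so a ring closes through C1, N5, O7, C9 and C3. C1-N5 drops to a single bond, and so does C3-C9.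

Where, then, is the fork? You get the same two new bonds on both paths, and the two products differ in the configuration at C1: path 1 ends at `CC(=O)[C@@H:1]1[C@@H:3](C#N)[C@H:9](C#N)[O:7][N:5]1C`, path 2 at `CC(=O)[C@H:1]1[C@@H:3](C#N)[C@H:9](C#N)[O:7][N:5]1C`. Both transition states are s-trans at the carbonyl group on C1, and in both the reacting atoms form a ring of five atoms.

So which of the two should you bet on from the structures alone? The forecaster reasoned that the acetyl group on C1 and the cyano group on C3 would lie on opposite faces in path 1 and on the same face in path 2. The forecaster argued that in path 2 these two polar groups would be forced close together and would repel each other. It reasoned that in path 1 the acetyl group would sit over the side carrying only hydrogen on C3. The forecaster expected that path 1 would have the lower barrier, and it guessed the size of the gap as well.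

Here the level is ωB97M-V/def2-TZVP//B3LYP-D3(BJ)/def2-SVP in the gas phase, energies are told in electronic energy and a barrier is measured from the separated molecules, save where something else is named. The blind forecast that path 1 would have the lower barrier holds: the barrier in electronic energy above the separated molecules at ωB97M-V/def2-TZVP//B3LYP-D3(BJ)/def2-SVP in the gas phase on path 2, 10.6 kcal/mol, is higher than that on path 1, 7.3 kcal/mol. On the size of the gap, the blind forecast of 1.5 kcal/mol for the gap by which path 1 would lie below the other, both barriers taken in electronic energy above the separated molecules at ωB97M-V/def2-TZVP//B3LYP-D3(BJ)/def2-SVP in the gas phase, came out 1.8 kcal/mol too small, which counts as a hit. In the calculation, the barrier in electronic energy above the separated molecules at ωB97M-V/def2-TZVP//B3LYP-D3(BJ)/def2-SVP in the gas phase of path 2 lies 3.3 kcal/mol above that of path 1, and path 1 is favoured over path 2, of the paths computed.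

What sets the two transition states apart? Begin with the yardstick: bond orders are Wiberg bond orders in the IAO basis, at B3LYP-D3(BJ)/def2-SVP. Where on the path do the saddle points stand? The transition state is central in both paths. How far has each new bond come? At the transition state of path 1, C1-C3 and O7-C9 are about equally far along, and O7-C9 and C1-C3 are about equally far along at the transition state of path 2. Set side by side, the two paths are about the same in the share of its change in bond order that C1-C3 has made and the share of its change in bond order that O7-C9 has made, all at the transition state.

And the products themselves? Here the calculation finds that the reaction energy in electronic energy between the separate, relaxed molecules of the two sides at ωB97M-V/def2-TZVP//B3LYP-D3(BJ)/def2-SVP in the gas phase on path 1, -29.0 kcal/mol, is lower than that on path 2, -26.5 kcal/mol. What do the energies at the geometry's own level give you? Computed that way, the barrier in electronic energy above the separated molecules at B3LYP-D3(BJ)/def2-SVP in the gas phase on path 2, 7.4 kcal/mol, is higher than that on path 1, 4.8 kcal/mol.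

Now look at the two new bonds in the optimised structures. For the carbon-carbon bond, C1-C3 at the transition state of path 1, 2.06 Å, is shorter than that bond at the transition state of path 2, 2.15 Å. For the carbon-oxygen bond, O7-C9 at the transition state of path 1, 2.00 Å, is longer than that bond at the transition state of path 2, 1.95 Å. Does the C1-C3 distance at the transition state go along with the barrier here?

In this pair the lower barrier in electronic energy above the separated molecules at ωB97M-V/def2-TZVP//B3LYP-D3(BJ)/def2-SVP in the gas phase goes with the shorter C1-C3 distance at the transition state.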